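What sits on and beside the reacting atoms in `Fc1c(F)c(F)c(/[CH:2]=[CH:8]/[CH2:4][S:5][C:3]#[N:7])c(F)c1F>>Fc1c(F)c(F)c([C@@H:2]([N:7]=[C:3]=[S:5])[CH:8]=[CH2:4])c(F)c1F`? On the left, C2 and C8 are the two carbons of a trans double bond. C2 carries one hydrogen and a pentafluorophenyl group, a six-membered carbon ring with five fluorine atoms, its remaining ring carbon bonded to C2. C8 carries one hydrogen and C4, a methylene carbon that is also bonded to S5.

The step drawn here, read from left to right, is a [3,3]-sigmatropic rearrangement of an allylic cyanate or thiocyanate to an isocyanate or isothiocyanate.

What is the molecule on the left? It is a thiocyanate: S5 links C4 to C3, and C3 is the carbon of a cyano group ending in N7. The group hangs from the methylene end of the three-carbon chain, and the aryl ring stands at the opposite end.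

What is the molecule on the right? It is an isothiocyanate, its nitrogen end attached at the aryl-bearing carbon. C2 has four different substituents there: hydrogen, the pentafluorophenyl group, N7 and C8. It is a stereocentre, drawn with one definite configuration. C8 and C4 make up a vinyl group, with C4 as its methylene end.

Which bonds are new and which are gone? N7-C2 forms. S5-C4 breaks, and the sulfur leaves the chain.

Which bonds differ in order as drawn? C8-C2 drops to a single bond. C4-C8 rises to a double bond. C3-S5 rises to a double bond. The triple bond N7-C3 of the left side stands as a double bond on the right.

All energies are electronic energies in the gas phase; each reaction energy is taken between the reactant and the product, each at its lowest located minimum; only the level of the energy changes: the geometries are those of B3LYP-D3(BJ)/def2-SVP.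

At B3LYP-D3(BJ)/def2-SVP this step's reaction energy is -5.4 kcal/mol; at ωB97M-V/def2-TZVP it is 0.7 kcal/mol; that is a shift of +6.1 kcal/mol; so the reaction energy changes sign with the level.

Over 378 counted steps of this class, the median shift is +5.6 kcal/mol and eight of ten fall between +2.3 kcal/mol and +8.8 kcal/mol; this step is among those counted and lies inside that span.

For a further step in this class, the reaction energy at ωB97M-V/def2-TZVP is estimated as the one at B3LYP-D3(BJ)/def2-SVP plus 5.6 kcal/mol, with a margin of 3.3 kcal/mol (how far the span above reaches from its median); the margin is on the shift between the two levels alone, not on how accurate either level is.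

Applied to this step, the rule turns -5.4 kcal/mol into 0.2 kcal/mol (plus 5.6 kcal/mol), against 0.7 kcal/mol at ωB97M-V/def2-TZVP; 0.5 kcal/mol apart, inside the margin.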